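Start at the drawing, as the forecaster did. Here it is: `CC[C:9](=O)[O:5]/[C:1](C)=[N:3]/CC#N>>CC[C:9](=O)[N:3](CC#N)[C:1](C)=[O:5]`. The step drawn here, read from left to right, is a Mumm rearrangement.

I read the left side atom by atom. C1 carries a methyl group. O5 joins C1 to C9, the carbonyl carbon of the propanoyl group. N3 is double-bonded to C1 and carries the cyanomethyl group. Now the right side. N3 is bonded to both C1 and C9 and still carries the cyanomethyl group. O5 sits on C1 as a carbonyl oxygen. So I commit to the changes. N3-C9 forms. O5-C9 breaks. C1-O5 rises to a double bond. C1-N3 drops to a single bond.

The forecaster reasoned that the propanoyl group would pass from O5 to N3 inside one molecule. It reasoned that N3 could reach C9 only through a small cycle. The forecaster pictured C9 as roughly tetrahedral at the transition state. The forecaster expected O5-C9 to be stretched there and expected N3-C9 to be partly formed. It argued that the cycle would force both bonds to be substantially changed at that point. The forecaster concluded that the transition state should lie near the middle of the path. Then the substituent on nitrogen. The forecaster thought the cyanomethyl group would lower the nucleophilicity of N3. It reasoned that this should raise the barrier. The forecaster concluded that the cycle and the deactivated nitrogen would both add to the barrier.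

Those were the forecaster's thoughts. I turn to the calculation and go to the saddle point. The optimised structure has a single imaginary frequency of 334i cm-1. What moves in that mode? N3-C9 makes up 43% of the stretching of the two forming and breaking bonds in the imaginary mode, and O5-C9 makes up 57% of the stretching of the two forming and breaking bonds in the imaginary mode. Is there an intermediate on the way? The path has a single stage.

Now the height. Here the level is ωB97M-V/def2-TZVP//B3LYP-D3(BJ)/def2-SVP in the gas phase, energies are told in electronic energy and a barrier is measured from the reactant at its lowest located minimum, save where something else is named. In the calculation the step has a barrier that comes to 18.5 kcal/mol above the reactant at its lowest located minimum, in electronic energy at ωB97M-V/def2-TZVP//B3LYP-D3(BJ)/def2-SVP in the gas phase. The blind forecast of 29.0 kcal/mol for the barrier in electronic energy above the reactant at its lowest located minimum at ωB97M-V/def2-TZVP//B3LYP-D3(BJ)/def2-SVP in the gas phase came out 10.5 kcal/mol too high. I look at the other end of the path, the product. The computed step comes with a reaction energy that comes to -16.3 kcal/mol between the reactant and the product, each at its lowest located minimum, in electronic energy at ωB97M-V/def2-TZVP//B3LYP-D3(BJ)/def2-SVP in the gas phase.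

Now the bonds, one at a time. I take the breaking bond. The computed path opens with O5-C9 measuring 1.41 Å at the reactant end of the path. Next I read O5-C9 measuring 1.81 Å at the transition state. On the breaking side, the forecast of 1.78 Å for O5-C9 came out 0.03 Å too short, which counts as a hit.

Now the forming bond. The optimised saddle point has N3-C9 measuring 1.92 Å. The forecast of 1.68 Å for N3-C9 came out 0.24 Å too short. The path ends with N3-C9 measuring 1.43 Å at the product end of the path.

Lengths are one ruler and bond orders another. By bond order is meant the Wiberg bond order in the IAO basis, by charge the IAO charge, at B3LYP-D3(BJ)/def2-SVP. How far have the bonds come? The saddle point shows a bond order of 0.41 for N3-C9 at the transition state and a bond order of 0.43 for O5-C9. Around C1 the structure holds a bond order of 1.36 for C1-O5 and a bond order of 1.49 for C1-N3.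

Then the charges, each beside its value in the reactant. I take O5: the path goes from -0.33 e on O5 at the reactant end of the path to -0.42 e on O5 at the transition state. I take N3: the path goes from -0.36 e on N3 at the reactant end of the path to -0.32 e on N3 at the transition state. For C9 I pair 0.54 e on C9 at the reactant end of the path with 0.50 e on C9 at the transition state.

Now the progress of each drawn change. N3-C9 stands at 38% of its change in bond order, and O5-C9 stands at 53% of its change in bond order. The two forming and breaking bonds have made 45% of their change in bond order on average. As for the place of the saddle point on the path, the blind forecast that the transition state would be central holds: the saddle point is central.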